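Let us begin with the molecule as drawn, `C[C:10]1=[C:5](C(F)(F)F)[C:2](=[O:8])[C:9](=[O:3])[N:7]1C`. It is a five-membered ring. A methyl group sits on N7 and another on C10. C9 and C2 stand side by side in the ring, each carrying a carbonyl oxygen, with O3 on C9. C5 carries the group that we are going to vary, and it stands between C2 and C10.

Now we write out the change itself, here for the trifluoromethyl member: `C[C:10]1=[C:5](C(F)(F)F)[C:2](=[O:8])[C:9](=[O:3])[N:7]1C>>C/[C:10]([C:5](C(F)(F)F)=[C:2]=[O:8])=[N:7]\C.[C-:9]#[O+:3]`. Two bonds break, N7-C9 and C9-C2, and C9 leaves the ring with O3 as carbon monoxide. N7-C10 rises to a double bond, C2-C5 rises to a double bond, C9-O3 rises to a triple bond, and C5-C10 drops to a single bond. What stays behind is an open chain with an imine at N7 and a ketene at C2 and C5. All four members share this ring and these bonds.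

What differs is the group on C5. Beside the trifluoromethyl member we already have on the board, we draw the bromo member `C[C:10]1=[C:5](Br)[C:2](=O)[C:9](=[O:3])[N:7]1C`, the chloro member `C[C:10]1=[C:5](Cl)[C:2](=O)[C:9](=[O:3])[N:7]1C` and the trimethylsilyl member `C[C:10]1=[C:5]([Si](C)(C)C)[C:2](=O)[C:9](=[O:3])[N:7]1C`. We can sort them by the atom that sits directly on C5. The bromo and chloro members put a halogen there, the trifluoromethyl group joins through carbon, and the trimethylsilyl group joins through silicon. The group sits on neither of the two breaking bonds. Its carbon, C5, belongs to C2-C5 and C5-C10, the two bonds in the middle of the chain that shift their order.

What would one guess from the drawing alone? The forecaster reasoned that C5 would become the alpha carbon of the ketene and that the group would act mainly through the comfort of that ketene. The forecaster expected that the trimethylsilyl member would have the lowest barrier, since that group should stabilise the ketene. The forecaster judged that the trifluoromethyl member would have the highest barrier, since it took a strong acceptor to be worst placed on the ketene carbon; that premise is probably mistaken, as C5 is the ketene's electron-rich carbon, which a halogen with its lone pairs usually suits less well. The forecaster thought that the two halogens would lie between, and it reasoned that bromine should penalise the ketene less than chlorine. Bromo should then come slightly below chloro.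

Now we fix our convention: unless something else is named, an energy here is an electronic energy at ωB97M-V/def2-TZVP on geometries from B3LYP-D3(BJ)/def2-SVP in the gas phase, and a barrier is counted from the reactant at its lowest located minimum. As for the height of the four climbs, the blind forecast that the barriers would rise in the order the trimethylsilyl member, the bromo member, the chloro member and the trifluoromethyl member does not hold: in rising order of the barrier in electronic energy above the reactant at its lowest located minimum at ωB97M-V/def2-TZVP//B3LYP-D3(BJ)/def2-SVP in the gas phase: the trimethylsilyl member, 44.0 kcal/mol; the trifluoromethyl member, 45.3 kcal/mol; the bromo member, 48.0 kcal/mol, and the chloro member, 48.5 kcal/mol, about the same. Between them the four members span a range of 4.5 kcal/mol between the lowest and the highest value of the barrier in electronic energy above the reactant at its lowest located minimum at ωB97M-V/def2-TZVP//B3LYP-D3(BJ)/def2-SVP in the gas phase in the series.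

Now we look at the far side of the reaction, with the ketene formed and carbon monoxide gone. In rising order of the reaction energy in electronic energy between the separate, relaxed molecules of the two sides at ωB97M-V/def2-TZVP//B3LYP-D3(BJ)/def2-SVP in the gas phase: the trimethylsilyl member, 25.3 kcal/mol; the trifluoromethyl member, 32.6 kcal/mol; the bromo member, 36.7 kcal/mol, and the chloro member, 37.7 kcal/mol, about the same. Does the reaction energy go along with the barrier here? Among the four members, in every pair that differs in both, the lower barrier in electronic energy above the reactant at its lowest located minimum at ωB97M-V/def2-TZVP//B3LYP-D3(BJ)/def2-SVP in the gas phase goes with the lower reaction energy between the separate, relaxed molecules of the two sides.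

We turn now to the transition states, and one convention comes first: the bond orders are of Wiberg's kind, in the IAO basis and the charges are IAO charges, at B3LYP-D3(BJ)/def2-SVP. The transition state is late in all four members. We begin on the nitrogen side of C9, where in rising order of the share of its change in bond order that N7-C9 has made at the transition state: the trimethylsilyl member, 68%; the trifluoromethyl member, 75%, and the bromo member, 76%, and the chloro member, 78%, about the same. Across C9 on the carbon side, C9-C2 has made 78% of its change in bond order at the transition state of the trifluoromethyl member, and C9-C2 has made 80% of its change in bond order at the transition state of the bromo member. Going on to the remaining two members, C9-C2 has made 80% of its change in bond order at the transition state of the chloro member, and C9-C2 has made 74% of its change in bond order at the transition state of the trimethylsilyl member.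

We stay with the bond to nitrogen and ask for a distance. The optimised structures give us N7-C9 at 2.12 Å at the transition state of the trifluoromethyl member and N7-C9 at 2.14 Å at the transition state of the bromo member. The remaining two optimised structures give N7-C9 at 2.16 Å at the transition state of the chloro member and N7-C9 at 2.01 Å at the transition state of the trimethylsilyl member. Does the N7-C9 distance go along with the barrier here? Among the four members, in every pair that differs in both, the lower barrier in electronic energy above the reactant at its lowest located minimum at ωB97M-V/def2-TZVP//B3LYP-D3(BJ)/def2-SVP in the gas phase goes with the shorter N7-C9 distance at the transition state; in one further pair the barrier differs though that distance does not.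

One more look, this time at the charges. We begin with the carbon that stays behind with its oxygen, where in rising order of the charge on C2 at the transition state: the bromo member, 0.44 e, and the chloro member, 0.44 e, and the trimethylsilyl member, 0.44 e, about the same; the trifluoromethyl member, 0.47 e. At the atom on the far side of the departing carbon, the calculation has -0.23 e on N7 at the transition state of the trifluoromethyl member and -0.24 e on N7 at the transition state of the bromo member. For the remaining two members we read -0.24 e on N7 at the transition state of the chloro member and -0.22 e on N7 at the transition state of the trimethylsilyl member.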